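`CCC(=O)[C:6](=[CH2:1])[CH2:2][N+:4](C)(C)[O-:7]>>CCC(=O)[C:6]([CH2:1][O:7][N:4](C)C)=[CH2:2]`

`CC(C)C[C:6](=[CH2:1])[CH2:2][N+:4](C)(C)[O-:7]>>CC(C)C[C:6]([CH2:1][O:7][N:4](C)C)=[CH2:2]`

Read from left to right, both reactions drawn here are of one class: each is a [2,3]-Meisenheimer rearrangement of an allylic amine oxide.

Same in both: a tertiary amine oxide whose nitrogen N4 carries two methyl groups and the formal plus charge, with O7 on N4 holding the formal minus charge. N4 is also bonded to C2, a methylene carbon, and C2 is bonded to C6, which is double-bonded to the methylene end C1. The reacting chain therefore runs C1, C6, C2, N4, O7, and the two molecules share it. In the same step C1-O7 forms and C2-N4 breaks. The allyl double bond shifts too: C1-C6 drops to a single bond and C6-C2 rises to a double bond. The one change is the group on C6. The propanoyl member has a propanoyl group there, attached through its carbonyl carbon, and the isobutyl member has an isobutyl group, attached through its methylene carbon. That puts the varied group on the middle carbon of the allyl unit: C6 itself has no bond formed or broken as drawn, and it stands directly next to C1 and C2, the two carbons that do. Each product is a neutral hydroxylamine ether: O7 links C1 to N4, N4 keeps its two methyl groups, and C2 is now the methylene end of the double bond, with the propanoyl or isobutyl group still on C6.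

No lower barrier is named where the two lie within 1.0 kcal/mol; every barrier below is an electronic energy in the gas phase; either member's barrier starts from the reactant at its lowest located minimum; no structure is optimised anew for either level: the geometries are those of B3LYP-D3(BJ)/def2-SVP.

At B3LYP-D3(BJ)/def2-SVP one finds a barrier of 10.0 kcal/mol for the propanoyl member and of 15.1 kcal/mol for the isobutyl member; the propanoyl member's is the lower by 5.1 kcal/mol.

The propanoyl member comes to a barrier of 17.3 kcal/mol at ωB97M-V/def2-TZVP, the isobutyl member to one of 25.4 kcal/mol; the gap is 8.1 kcal/mol, and the lower barrier is the propanoyl member's.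

The propanoyl member's barrier moves by +7.3 kcal/mol from B3LYP-D3(BJ)/def2-SVP to ωB97M-V/def2-TZVP, the isobutyl member's by +10.3 kcal/mol; with its sign, as the isobutyl member's barrier less the propanoyl member's, the gap reads +5.1 kcal/mol and then +8.1 kcal/mol: a move of 3.0 kcal/mol.

Across 196 counted pairs of 103 reactions in this class, the same change of level moves a barrier by 10.5 kcal/mol in the median and a pair's gap by 1.1 kcal/mol, sizes without sign; eight of ten gaps move by 2.6 kcal/mol or less; where the gap is called at B3LYP-D3(BJ)/def2-SVP, in 110 pairs, the order holds at ωB97M-V/def2-TZVP in 96, turns in none and is too close to call in 14; the class's count takes in this pair too.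

Turning to a further pair of the class, take the gap at B3LYP-D3(BJ)/def2-SVP as the estimate of the gap at ωB97M-V/def2-TZVP, usually to within 2.6 kcal/mol; against a gap's 1.1 kcal/mol, a barrier's own median move is 10.5 kcal/mol: twice as much or more; none of these numbers says how accurate either level is.

With 3.0 kcal/mol, the move of this pair's gap lies beyond the allowance of 2.6 kcal/mol; the order of the two holds, with the propanoyl member the lower at B3LYP-D3(BJ)/def2-SVP as at ωB97M-V/def2-TZVP.

How often such an estimate holds was counted on some computed cases of the class; for further cases it may hold less often.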